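Start at the reactant end of the path, with the structure as drawn: `CC(C)C[SiH2:9][N:1](C)[C:4](C)=[O:5]>>CC(C)C[SiH2:9][O:5]/[C:4](C)=[N:1]/C`. Here Si9 carries two hydrogens and a branched four-carbon chain, and it is bonded to N1. N1 carries a methyl group and is bonded to C4. C4 carries a second methyl group and is double-bonded to O5, so the nitrogen and the oxygen are both attached to the same carbon. O5 has no bond to silicon yet.

Reading the drawing from left to right, Si9-O5 forms and Si9-N1 breaks. On the product side, N1-C4 gains double-bond character and C4-O5 drops to a single bond. N1 keeps its methyl group, and O5 now carries the silicon atom with its chain. As drawn, from left to right, this step is a 1,3-shift of a silyl group from nitrogen to oxygen. The path runs in one stage.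

Two conventions apply from here on. Unless the sentence names something else, read every energy as electronic energy at B3LYP-D3(BJ)/def2-SVP in the gas phase and every barrier as measured from the minimum at the reactant end of the path. Charges are IAO charges and bond orders are Wiberg bond orders in the IAO basis.

Which distances separate Si9 from the atoms O5 and N1 near the start of the stretch in which the bonds change, and how high does that point stand? The point at 3% of the stretch of the path in which the bonds change has an electronic energy at B3LYP-D3(BJ)/def2-SVP in the gas phase of 4.5 kcal/mol above the minimum at the reactant end of the path, with 2.50 Å for Si9-O5 (bond order 0.10), 1.81 Å for Si9-N1 (0.76).

The saddle point comes next along the path. Where does the transition state lie? 44% of the stretch of the path in which the bonds change lies before the transition state.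

How far have the bond changes come at that point? Judged by how far the bond changes have come at the transition state, 49% on average (under 40% early, over 60% late), the transition state is central; the per cent of the stretch says where it lies on the way, which is another measure.

How high is the transition state? The calculation puts the climb at a 14.5 kcal/mol barrier above the minimum at the reactant end of the path, in electronic energy at B3LYP-D3(BJ)/def2-SVP in the gas phase. Beside it stands a 12.2 kcal/mol barrier above the minimum at the reactant end of the path, in electronic energy at ωB97M-V/def2-TZVP//B3LYP-D3(BJ)/def2-SVP in the gas phase.

What do Si9-O5 and Si9-N1 look like at the next point along the path? The point at 50% of the stretch of the path in which the bonds change has an electronic energy at B3LYP-D3(BJ)/def2-SVP in the gas phase of 14.3 kcal/mol above the minimum at the reactant end of the path, with 1.91 Å for Si9-O5 (bond order 0.49), 2.05 Å for Si9-N1 (0.42).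

From the point at 50% of that stretch the energy has 9.0 kcal/mol yet to fall to the minimum at the product end of the path. The step as a whole carries a 5.3 kcal/mol reaction energy between the minima at the two ends of the path, in electronic energy at B3LYP-D3(BJ)/def2-SVP in the gas phase.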